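Three bonds have to be made or broken in `C[CH2:1]C.N[CH:5]=[N+:3]=[CH-:7]>>C[CH:1](C)/[CH:7]=[N:3]\[CH2:5]N`: C1-C7 and C5-H1 form, and C1-H1 breaks. Alongside these, C5-N3 drops to a single bond.

The alkane partner is `C[CH2:1]C`. Its central carbon C1 carries two methyl groups and two hydrogens, one of which is H1. The other partner, `[CH-:7]=[N+:3]=[CH:5]N`, is a chain of three atoms with N3 in the middle, drawn with a double bond to C5 on one side and a double bond to C7 on the other. N3 bears a formal positive charge and C7 a formal negative charge; C5 carries an amino group and one hydrogen, and C7 carries one hydrogen.

In the product as drawn, `C[CH:1](C)/[CH:7]=[N:3]\[CH2:5]N`, both formal charges are gone. C7 is bonded to C1 and keeps its double bond to N3, while C5 has picked up H1 and holds two hydrogens beside the amino group. C1 has lost H1 and keeps both methyl groups. The amino group on C5 and the methyl groups on C1 appear unchanged on both sides of the drawing, and the hydrogen on C7 likewise stays in place. Read from the drawings alone, then, H1 passes from C1 to C5, and the two ends of the chain, C5 and C7, each take up one of the two fragments of C1-H1. What the drawings leave open is the energy of that exchange and the shape of the path that carries it.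

Throughout, barriers are counted from the complex of the two partners; unless something else is named they are given in electronic energy, in the gas phase, at B3LYP-D3(BJ)/def2-SVP. Likewise, charges are IAO charges and bond orders are Wiberg bond orders in the IAO basis.

The atoms to watch are C1, C5, C7 and H1. 1% into the stretch of the path in which the bonds change, the electronic energy at B3LYP-D3(BJ)/def2-SVP in the gas phase stands at 23.0 kcal/mol above the complex of the two partners; C1-C7 is 2.74 Å long (bond order 0.03), C5-H1 is 1.78 Å long (0.06), C1-H1 is 1.10 Å long (0.88).

Where does the transition state lie? The transition state comes at 26% of the stretch of the path in which the bonds change, and judged by how far the bond changes have come, the transition state is central.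

How high does it stand? The climb comes out as a 43.5 kcal/mol barrier in electronic energy above the complex of the two partners at B3LYP-D3(BJ)/def2-SVP in the gas phase. Beside it stands a 47.0 kcal/mol barrier in electronic energy above the complex of the two partners at ωB97M-V/def2-TZVP//B3LYP-D3(BJ)/def2-SVP in the gas phase.

The path has a single stage.

Beyond the transition state, what has become of C1-H1, and how long are C1-C7 and C5-H1 now? 49% into the stretch of the path in which the bonds change, the electronic energy at B3LYP-D3(BJ)/def2-SVP in the gas phase stands at 34.4 kcal/mol above the complex of the two partners; C1-C7 is 2.47 Å long (bond order 0.60), C5-H1 is 1.11 Å long (0.83), C1-H1 is 1.80 Å long (0.11). At 49% of that stretch the path is not yet at its end: the energy there lies 73.6 kcal/mol above the minimum at the product end of the path. The calculation gives a -39.2 kcal/mol reaction energy in electronic energy between the minima at the two ends of the path at B3LYP-D3(BJ)/def2-SVP in the gas phase.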